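`C[C:7](O[CH:2](N)[CH:3]=O)=[O:5]`

Student: How far does the barrier of this rearrangement depend on the level at which it is evaluated?

Tutor: Begin with the atoms themselves. At the saddle point the reacting atoms C2, C3, O5 and C7 form a ring of four atoms, and every bond that changes lies in that ring. Look at the reactant, `C[C:7](O[CH:2](N)[CH:3]=O)=[O:5]`. C2 carries the amino group, the formyl carbon C3 and the ester oxygen. That oxygen leads on to C7, which carries a methyl group and the carbonyl oxygen O5. Now look at the product, `C[C:7]1([O:5][CH:3]=O)O[CH:2]1N`. The formyl group has left C2 and is attached to O5, and C2 is joined to C7. In bonds: C2-C3 breaks, C3-O5 forms, C2-C7 forms, and C7-O5 drops to a single bond. C2 and C7 were already linked through the ester oxygen, so the new carbon-carbon bond closes a three-membered ring in the product, made of two carbons and one oxygen. The whole step is `C[C:7](O[CH:2](N)[CH:3]=O)=[O:5]>>C[C:7]1([O:5][CH:3]=O)O[CH:2]1N`.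

What remains open is this. How high is the barrier for passing a formyl group from carbon to oxygen in this way? What does each of the other levels give for it, and by how much does each differ from the level that supplied the structures?

A word on how the energies come about. The saddle point and the minima on both sides of it were optimised once, and every other level is a single point on those structures. For everything below, the level is B3LYP-D3(BJ)/def2-SVP in the gas phase and the energies are given in electronic energy, unless something else is named; a barrier is counted from the minimum at the reactant end of the path.

Now the barriers, one level after another. For the formyl shift, keeping the structures of the saddle point and of the minima on both sides as B3LYP-D3(BJ)/def2-SVP gave them, the barrier in electronic energy above the minimum at the reactant end of the path in the gas phase is 79.7 kcal/mol at B3LYP-D3(BJ)/def2-SVP, 80.1 kcal/mol at B3LYP/def2-SVP, 80.7 kcal/mol at M06-2X/def2-TZVP and 81.1 kcal/mol at ωB97M-V/def2-TZVP.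

The reaction energies belong in a paragraph of their own. With the geometry's own level the calculation arrives at a 22.3 kcal/mol reaction energy in electronic energy between the minima at the two ends of the path at B3LYP-D3(BJ)/def2-SVP in the gas phase. The next level in the list yields a 22.5 kcal/mol reaction energy in electronic energy between the minima at the two ends of the path at B3LYP/def2-SVP//B3LYP-D3(BJ)/def2-SVP in the gas phase. Then comes an 18.7 kcal/mol reaction energy in electronic energy between the minima at the two ends of the path at M06-2X/def2-TZVP//B3LYP-D3(BJ)/def2-SVP in the gas phase. The list closes with a 20.4 kcal/mol reaction energy in electronic energy between the minima at the two ends of the path at ωB97M-V/def2-TZVP//B3LYP-D3(BJ)/def2-SVP in the gas phase.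

That leaves the shifts of the barrier against the geometry's own level, in the same order of levels. In electronic energy in the gas phase, the change from B3LYP-D3(BJ)/def2-SVP to B3LYP/def2-SVP//B3LYP-D3(BJ)/def2-SVP moves the barrier, counted from the minimum at the reactant end of the path, by 0.4 kcal/mol, which counts as about the same. In electronic energy in the gas phase, the change from B3LYP-D3(BJ)/def2-SVP to ωB97M-V/def2-TZVP//B3LYP-D3(BJ)/def2-SVP raises the barrier, counted from the minimum at the reactant end of the path, by 1.4 kcal/mol.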